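How high is the barrier when acetic acid adds across the double bond of propene, and how far does that barrier depend on the kind of calculation?

Begin with the drawing, `C[C:6](O)=[O:4].C[CH:7]=[CH2:8]>>C[C:6]1(O)[O:4][CH:7](C)[CH2:8]1`, and with what sits on the reacting atoms: C6 carries a methyl group and a hydroxyl group, O4 is the carbonyl oxygen on C6, C7 carries a methyl group and one hydrogen, and C8 is a methylene end. A carbon-carbon bond forms, a carbon-oxygen bond forms, a carbon-carbon double bond becomes a single bond and a carbon-oxygen double bond becomes a single bond: this pattern the step shares with the other members of its class, steps that start from two molecules, all from a public data set, all recomputed alike. Of a structure only the changing bonds, and which of them have an atom in common, decide on membership; 10 non-hydrogen atoms is the largest member's size.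

The left-hand molecule is acetic acid, a carboxylic acid with C6 as its carbonyl carbon. The right-hand molecule is propene, an alkene whose double bond joins C7 to C8. Between the two molecules C6-C8 forms, joining the carbonyl carbon to the methylene end, and O4-C7 forms, joining the carbonyl oxygen to the alkene carbon that carries the methyl group. C7-C8 drops to a single bond, and C6-O4 drops to a single bond. New in the product, `C[CH:7]1[CH2:8][C:6](C)(O)[O:4]1`, is a four-membered ring with one oxygen in it: C6 now bears O4, C8, the methyl group and the hydroxyl group; O4 links C6 to C7; C7 bears O4, C8, a methyl group and a hydrogen.

The geometries come from B3LYP-D3(BJ)/def2-SVP; the barriers, electronic energies in the gas phase, count from the separated molecules. At B3LYP-D3(BJ)/def2-SVP this step's barrier is 56.4 kcal/mol, at ωB97M-V/def2-TZVP 58.1 kcal/mol: a move by +1.7 kcal/mol. Over 193 steps of the class, computed alike, that change has a median of +1.0 kcal/mol; its middle eight tenths run from -0.5 kcal/mol to +3.1 kcal/mol: this step lies inside that span. The class moves by +1.0 kcal/mol in the median, by less than its allowance; on a single step the median may help or not; for a next step of this class computed alike, add the class's median to its barrier at B3LYP-D3(BJ)/def2-SVP and allow 2.1 kcal/mol either way for the barrier at ωB97M-V/def2-TZVP: eight of ten or more of the counted steps lay inside. This step's own barriers, 56.4 kcal/mol at B3LYP-D3(BJ)/def2-SVP and 58.1 kcal/mol at ωB97M-V/def2-TZVP, differ by 1.7 kcal/mol; adding the median gives 57.4 kcal/mol and leaves 0.7 kcal/mol: within the allowance. This step is itself among the 193 steps counted.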